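`CC(=O)N(C)[C:6]1=[C:7](C(F)(F)F)[N:1](C)[C:9](=[O:4])[C:5]1=O>>CC(=O)N(C)[C:6](/[C:7](C(F)(F)F)=[N:1]/C)=[C:5]=O.[C-:9]#[O+:4]`

`CC(=O)OC[C:6]1=[C:7](C(F)(F)F)[N:1](C)[C:9](=[O:4])[C:5]1=O>>CC(=O)OC[C:6](/[C:7](C(F)(F)F)=[N:1]/C)=[C:5]=O.[C-:9]#[O+:4]`

As drawn, from left to right, either reaction is a loss of carbon monoxide from a pyrrole-2,3-dione to an imidoylketene.

The acetyl(methyl)amino member and the acetoxymethyl member share one five-membered ring of N1, C9, C5, C6 and C7. In both, N1 bears a methyl group, C7 bears a trifluoromethyl group, C9 and C5 are ring carbonyl carbons, O4 being the oxygen on C9, and C6 and C7 are joined by a double bond. The same bond changes apply to both members. Two bonds break, N1-C9 and C9-C5, and the ring opens to a chain. C9-O4 rises to a triple bond. N1-C7 rises to a double bond, that of the imine. C5-C6 rises to a double bond, that of the ketene unit. C6-C7 drops to a single bond.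

The one group that differs stands on C6. In the acetyl(methyl)amino member, C6 carries a nitrogen bearing a methyl group and an acetyl group. In the acetoxymethyl member, C6 carries a methylene carbon bearing the oxygen of an acetate ester. C6 is an end of neither breaking bond; it is bonded directly to C5, an end of C9-C5.

Each reaction gives two products: carbon monoxide, made up of C9 and O4, and an open-chain imidoylketene, in which C6 still carries its group and C7 its trifluoromethyl group.

Two barriers that lie 1.0 kcal/mol or less apart count as too close to call; no structure is optimised anew for either level: the geometries are those of B3LYP-D3(BJ)/def2-SVP; the zero of both barriers is the reactant at its lowest located minimum; electronic energy and the gas phase apply to every barrier here.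

At B3LYP-D3(BJ)/def2-SVP the barrier is 49.8 kcal/mol for the acetyl(methyl)amino member and 48.6 kcal/mol for the acetoxymethyl member: the two lie 1.2 kcal/mol apart, and the acetoxymethyl member has the lower barrier.

At ωB97M-V/def2-TZVP one finds a barrier of 47.1 kcal/mol for the acetyl(methyl)amino member and of 46.2 kcal/mol for the acetoxymethyl member, a gap of 0.9 kcal/mol: too close to call.

The change from B3LYP-D3(BJ)/def2-SVP to ωB97M-V/def2-TZVP moves the acetyl(methyl)amino member's barrier by -2.7 kcal/mol and the acetoxymethyl member's by -2.4 kcal/mol; the gap between the two, counted as the acetoxymethyl member's barrier less the acetyl(methyl)amino member's, changes from -1.2 kcal/mol to -0.9 kcal/mol, by 0.3 kcal/mol.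

Taking the counted pairs of the class together, 202 pairs of 139 reactions, the median size of a barrier's move is 2.7 kcal/mol, that of a gap's move 0.5 kcal/mol; 1.0 kcal/mol or less is the move of eight gaps in ten; of the 139 pairs whose gap is called at B3LYP-D3(BJ)/def2-SVP, the order at ωB97M-V/def2-TZVP is the same in 118, the reverse in none and too close to call in 21; the count takes in this pair too.

Where a further pair of the class comes in, carry the gap over from B3LYP-D3(BJ)/def2-SVP to ωB97M-V/def2-TZVP unchanged and allow 1.0 kcal/mol, which covers eight cases of ten; against a gap's 0.5 kcal/mol, a barrier's own median move is 2.7 kcal/mol: twice as much or more; these numbers leave aside how near either level comes to the truth.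

For this pair the gap's move is 0.3 kcal/mol: within the 1.0 kcal/mol that covers eight cases of ten; the order of the two is called at B3LYP-D3(BJ)/def2-SVP and too close to call at ωB97M-V/def2-TZVP.

How often such an estimate holds was counted on some computed cases of the class; for further cases it may hold less often.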